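What did the forecaster have to go on? It had the two drawn structures, `N#C[C:3](=O)[CH2:1][C:2]#[CH:9]` and `N#C[C:3](=O)[CH:9]=[C:2]=[CH2:1]`, the list of bonds that change, and the method; no length, charge or energy from any calculation was at hand. The drawings themselves say this much. C3 is the carbonyl carbon and carries the cyano group. In the reactant it is bonded to the methylene carbon C1; in the product it is bonded to C9, the carbon that was the terminal alkyne carbon. C3-C1 breaks and C3-C9 forms. C1, C2, C9 and C3 make up a ring of four atoms at the saddle point.

What would have to be known to name a barrier? The forecaster reasoned that the migrating carbon should keep overlap with both termini at once in a tight four-membered arrangement. It expected this geometry to be the main cost. The forecaster thought that the planar, electrophilic carbonyl carbon could take up electron density from the alkyne, and that the cyano group would sharpen this. It expected these groups to ease the shift only in part. The forecaster assumed that the energy change of the reaction would be close to nothing, so the transition state should be central. Both changing bonds to C3 were expected to be stretched to comparable lengths.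

Whose numbers come next, and of what kind?

The data set of Grambow, Pattanaik and Green gives the saddle point and the energies at B97-D3/def2-mSVP: electronic energies in the gas phase, each side as the set optimised it. Ours, at B3LYP-D3(BJ)/def2-SVP on the set's geometries, are the bond orders (Wiberg, IAO basis), the IAO charges and any energy named at that level. The set checked that the motion of the imaginary mode fits the bonds that change, and it reports no path followed down from the saddle point.

How long are the two bonds to C3 at the saddle point? The calculation gives lengths of 2.01 Å for C3-C9 and 1.99 Å for C3-C1 at the transition state. For reference it gives C3-C1 at 1.53 Å in the reactant and C3-C9 at 1.48 Å in the product. How much bonding remains in each? The calculation gives a C3-C1 bond order of 0.43 at the transition state and a C3-C9 bond order of 0.37. On the shares of change: on average the two forming and breaking bonds stand at 45% of their change in bond order. Does charge collect on the migrating carbon? The calculation gives C3 with a charge of 0.37 e in the reactant and C3 with a charge of 0.39 e at the transition state.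

How high is the climb? The calculation gives a barrier above the reactant that comes to 51.6 kcal/mol. What does the product side have to say? There the calculation gives a reaction energy of -11.4 kcal/mol. For the way back it gives a reverse barrier of 63.0 kcal/mol above the product. At this level the forward reaction is more downhill than the forecaster assumed.

Now the verdicts, item by item. On the new bond: the blind forecast of 2.15 Å for C3-C9 at the transition state came out 0.14 Å too long, which counts as a hit. On the bond that breaks: the forecast of 2.05 Å for C3-C1 came out 0.06 Å too long, which counts as a hit. On the position of the saddle point: the blind forecast that the transition state would be central holds: the transition state is central. On the energy: the blind forecast of 44.0 kcal/mol for the barrier came out 7.6 kcal/mol too low. A second calculation, at the more reliable ωB97M-V/def2-TZVP//B3LYP-D3(BJ)/def2-SVP, gives this step a forward barrier of 62.7 kcal/mol.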